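A: The step as drawn is `C1(C)(Oc2c(CC1)[c:9](c(C(/C=C/c1cccnc1)=O)cc2)[O-:6])C.[CH3:8][Cl:1]>>CC1(CCc2[c:9](c(ccc2O1)C(/C=C/c1cnccc1)=O)[O:6][CH3:8])C.[Cl-:1]`. O6 carries the negative charge and sits on the ring carbon C9. One ring neighbour of C9 bears the ketone carbonyl group, whose alkene chain runs on to the pyridine ring. The other neighbour is a ring-fusion carbon of the oxygen-containing ring that holds the two methyl groups. C8 is a methyl carbon, with three hydrogens and Cl1 on it.

B: Which bonds change?

A: O6-C8 forms and C8-Cl1 breaks.

The drawing shows a displacement of halide from an alkyl halide by an aryloxide.

B: How large is the barrier, then? And is it one number or several?

A: To fix the terms: the measure is gas-phase electronic energy, from the isolated molecules, unless said otherwise. Behind the structures and energies stands a neural network potential, OrbMol v2. In this setting this step has a barrier of 11.3 kcal/mol, in electronic energy, above the isolated molecules. A single starting conformer stands behind the barrier.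

B: That is bare electronic energy. What happens in free energy?

A: The barrier counted from the separate molecules rises by 12.2 kcal/mol when free energy (Grimme's treatment of low modes, at 298 K and 1 atm) takes the place of electronic energy. The step then has a barrier of 23.5 kcal/mol, in free energy, above the isolated molecules.

B: What does the treatment of the low modes actually do?

A: Each vibration's entropy is placed between that of a harmonic oscillator and that of a free rotor, closer to the rotor the softer the vibration, while zero-point energy and enthalpy stay harmonic.

B: Now the zero. From where else can the count begin?

A: The two partners also form a minimum of their own, and that is the second zero. The same saddle point then has a barrier of 20.8 kcal/mol, in electronic energy, above the partners' complex. Counting from the complex of both partners instead of the isolated molecules puts 9.5 kcal/mol on the electronic barrier.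

B: And in free energy, from that second zero?

A: The saddle point has a barrier of 22.0 kcal/mol, in free energy, above the partners' complex. The potential stands in for ωB97M-V in def2-TZVPD.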